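Start with the bonds to make and break, in `C[C:6](Cl)=[C:5]=O.BrC=[C:8]=[O:9]>>C[C@:6]1(Cl)[C:5](=O)[O:9]/[C:8]1=C/Br`. The step drawn here, read from left to right, is a [2+2] cycloaddition of two ketenes to a 4-alkylidene beta-lactone (the diketene type). C6-C8 and C5-O9 are new on the product side. C6-C5 drops to a single bond, and C8-O9 drops to a single bond. On the left stands `C[C:6](Cl)=[C:5]=O`, a ketene whose C6 carries a methyl group and a chlorine, with C5 holding its own oxygen. Beside it is `[O:9]=[C:8]=CBr`, the other ketene, where C8 carries a carbon with one bromine and one hydrogen, and O9 is the oxygen on C8. On the right stands one molecule, `C[C@:6]1(Cl)[C:5](=O)[O:9]/[C:8]1=C/Br`. Its ring has four atoms. C6 now carries the methyl group, the chlorine, C5 and C8, and it is drawn as a defined stereocentre. C5 is the lactone carbonyl carbon, bonded to O9. C8 is bonded to O9 and C6, and its double bond to the bromine-bearing carbon is drawn with a defined geometry. Reaction energies are differences between the separate, relaxed molecules of the two sides; the geometries come from B3LYP-D3(BJ)/def2-SVP and stay the same at both levels; all energies are electronic energies in the gas phase. From B3LYP-D3(BJ)/def2-SVP to B3LYP-D3(BJ)/def2-TZVP this step's reaction energy goes from -37.7 kcal/mol to -31.4 kcal/mol, a shift of +6.3 kcal/mol. In this class, with 134 steps counted, the median shift is +6.4 kcal/mol and eight of ten fall between +5.9 kcal/mol and +7.2 kcal/mol; this step, one of those counted, lies inside that span. As to a further step of the class, add 6.4 kcal/mol to its reaction energy at B3LYP-D3(BJ)/def2-SVP to estimate the one at B3LYP-D3(BJ)/def2-TZVP, allowing 0.8 kcal/mol, as far as that span reaches from the median; what the margin covers is the shift's spread among the counted steps, not the error of either level. On this step: -37.7 kcal/mol plus 6.4 kcal/mol gives -31.3 kcal/mol, where B3LYP-D3(BJ)/def2-TZVP gives -31.4 kcal/mol, 0.1 kcal/mol away, inside the margin. On the same geometries the more reliable ωB97M-V/def2-TZVP gives this step a reaction energy of -38.1 kcal/mol.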